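Which groups sit on or next to the reacting atoms can be read off the structures as drawn: `C[S@:4](=[O:8])[C:2](C)(C)[CH2:7]CCC#N>>C[S:4][OH:8].C[C:2](C)=[CH:7]CCC#N`. The step drawn here, read from left to right, is a sulfoxide syn elimination.

What is the left side? It is the single molecule `C[S@:4](=[O:8])[C:2](C)(C)[CH2:7]CCC#N`, a sulfoxide with a stereocentre at sulfur. S4 carries a methyl group, the oxygen O8 by a double bond, and the carbon C2. Besides S4 and C7, C2 bears two methyl groups. C7 is a methylene carbon that holds H7 and a chain of two further methylene groups ending in a cyano group.

What stands on the right side? There are two molecules. One is `C[S:4][OH:8]`, methanesulfenic acid, in which S4 holds a methyl group and O8, and O8 bears the former H7. The other is `C[C:2](C)=[CH:7]CCC#N`, a nitrile with a carbon-carbon double bond between C2 and C7; C2 carries two methyl groups, and C7 carries one hydrogen and the cyano-ended chain.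

Which bonds differ between the two sides? The H7-O8 bond forms, and it is new on the right. The H7-C7 bond breaks, and the C2-S4 bond breaks. H7 passes from C7 to O8. The C7-C2 bond rises to a double bond. The sulfur-oxygen bond is drawn double on the left and single on the right.

The two levels differ in how the energy is computed, not in the structures: the geometries are those of B3LYP-D3(BJ)/def2-SVP; all energies are electronic energies in the gas phase; by reaction energy is meant the difference between the separate, relaxed molecules of the two sides. This step's reaction energy is 2.6 kcal/mol at B3LYP/def2-SVP and 11.1 kcal/mol at B3LYP-D3(BJ)/def2-SVP: the reaction energy shifts by +8.5 kcal/mol. Among the 121 steps counted for this class, the median shift is +8.4 kcal/mol, with eight of ten between +6.2 kcal/mol and +11.4 kcal/mol; this step, one of those counted, lies inside that span. For a further step of this class, the reaction energy at B3LYP-D3(BJ)/def2-SVP is estimated as the one at B3LYP/def2-SVP plus 8.4 kcal/mol, usually to within 3.0 kcal/mol, that span's farthest reach from its median; it is the shift's spread that the margin measures: how near either level comes to the true value is another matter. Worked on this step, 2.6 kcal/mol plus 8.4 kcal/mol makes 11.0 kcal/mol; the calculation at B3LYP-D3(BJ)/def2-SVP has 11.1 kcal/mol; the two values lie 0.1 kcal/mol apart, inside the margin; if the 8.4 kcal/mol is left out, the gap comes to 8.5 kcal/mol.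

How often such an estimate holds was counted on some computed cases of the class; for further cases it may hold less often.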